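I start with what is drawn. One partner is `C[CH2:7][OH:4]`. Its C7 carries a methyl group, the hydrogen H7 and the hydroxyl oxygen O4, and O4 holds H4. The other partner is `[NH:5]=[C:8]=CN`. Its C8 sits in the middle of a cumulated unit, doubly bonded to N5 on one side and to a carbon on the other side. That other carbon bears an amino group. N5 carries one hydrogen of its own.

Now the bookkeeping. The products are `C[CH:7]=[O:4]` and `N/C=[CH:8]/[NH2:5]`. C7-H7 breaks. O4-H4 breaks. H7-C8 forms. H4-N5 forms. C7-O4 rises to a double bond. N5-C8 drops to a single bond. I count the atoms involved: C7, H7, C8, N5, H4, O4. They close a ring of six atoms at the transition state.

What would one expect from the structures alone? The forecaster reasoned that H4 would travel as a proton from the hydroxyl group to a basic nitrogen. It reasoned that H7 would travel as a hydride to the middle carbon of the cumulated unit. The forecaster thought that the amino group should make N5 more basic and the proton transfer easy to start. The hydride transfer was expected to be the costly part. The forecaster therefore expected two stages over one saddle, with the proton moving and the hydride coming afterwards. For H4 itself, it expected the break from oxygen to begin ahead of the new bond to nitrogen. The forecaster judged that the reaction should be close to thermoneutral or mildly downhill, so the saddle should sit near the middle of the path. The forecaster argued that the basic nitrogen should keep the cost of this cyclic transfer from going beyond what such rings usually ask.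

I need conventions before I walk the path. For the energies, the level is B3LYP-D3(BJ)/def2-SVP in the gas phase and the energies are given in electronic energy, unless something else is named; a barrier is counted from the complex of the two partners. For the bonds, the bond orders are of Wiberg's kind, in the IAO basis.

I enter the path on the reactant side and look at both hydrogens and their four bonds. 24% into the stretch of the path in which the bonds change, the electronic energy at B3LYP-D3(BJ)/def2-SVP in the gas phase stands at 18.0 kcal/mol above the complex of the two partners; H7-C8 is 1.68 Å long (bond order 0.12), H4-N5 is 1.56 Å long (0.18), C7-H7 is 1.15 Å long (0.81), O4-H4 is 0.99 Å long (0.69).

Where is the top? The calculation gives that the transition state lies at 41% of the stretch of the path in which the bonds change. On its position, the blind forecast that the transition state would be central holds: judged by how far the bond changes have come, the transition state is central.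

How high is it? The calculation gives a 25.8 kcal/mol barrier in electronic energy above the complex of the two partners at B3LYP-D3(BJ)/def2-SVP in the gas phase. Beside it stands a 33.0 kcal/mol barrier in electronic energy above the complex of the two partners at ωB97M-V/def2-TZVP//B3LYP-D3(BJ)/def2-SVP in the gas phase. On the height, the blind forecast of 27.0 kcal/mol for the barrier in electronic energy above the complex of the two partners at B3LYP-D3(BJ)/def2-SVP in the gas phase came out 1.2 kcal/mol too high, which counts as a hit.

Next I go past the top and check where H7 and H4 now stand. 74% into the stretch of the path in which the bonds change, the electronic energy at B3LYP-D3(BJ)/def2-SVP in the gas phase stands at 2.4 kcal/mol above the complex of the two partners; H7-C8 is 1.10 Å long (bond order 0.83), H4-N5 is 1.04 Å long (0.82), C7-H7 is 1.72 Å long (0.09), O4-H4 is 1.68 Å long (0.09).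

Now the question of sequence. Do the two new bonds go one by one? The calculation gives that along the path H4-N5 and H7-C8 change together. On the shape of the path, the blind forecast that the path would run in two stages does not hold: the path has a single stage. On the two bonds of H4, the forecast that O4-H4 would change before H4-N5 along the path stays open: the calculation does not settle it.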